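Consider the step `C[C:9](=[NH:1])[CH3:3].[H]/[N:7]=[C:8](/C)N>>C[C:9]([NH:1][NH:7][CH:8](C)N)=[CH2:3]`. On first seeing these structures, the forecaster thought of a concerted cyclic group transfer of the ene type, with the imine as the ene component. It reasoned that H3 would leave C3 as the double bond shifted from C9-N1 to C9-C3, and that N1 would use the released electron pair to bond to N7. The forecaster pictured H3 arriving at C8 in the same motion, and it expected six atoms to be tied into one ring: H3, C3, C9, N1, N7 and C8.

The forecaster judged this an expensive step. It argued that two electron-rich nitrogens would have to join against lone-pair repulsion and would end in a weak bond. It reasoned that the amidine would lose its conjugation, and that the imine would become the less stable enamine tautomer. The forecaster concluded that the step should be endothermic, and that its transition state should be late with the forming bonds already advanced. It expected a barrier above those of ordinary hydrocarbon ene reactions. It pictured H3 partway between C3 and C8, and it expected C8-H3 to be stretched relative to a final bond. It expected N7-N1 to be short enough for a largely formed bond.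

The two molecules need names: partner A is `C[C:9]([CH3:3])=[NH:1]`, which bears N1, H3, C3 and C9, and partner B is `[H]/[N:7]=[C:8](/C)N`, which bears N7 and C8. In the drawn product, C8-H3 and N7-N1 are the two new bonds, and C3-H3 is the one bond that breaks. C3-C9 rises to a double bond, C9-N1 drops to a single bond, and C8-N7 drops to a single bond. In the calculation, along the path the bonds change in one stage. The optimised structure between the two ends has a single imaginary frequency of 761i cm-1. Take the hydrogen in transit: of the stretching of the three forming and breaking bonds in the imaginary mode, C3-H3 makes up 52%, and of the stretching of the three forming and breaking bonds in the imaginary mode, C8-H3 makes up 41%. For the new nitrogen link, of the stretching of the three forming and breaking bonds in the imaginary mode, N7-N1 makes up 6%.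

The bond that breaks shows a C3-H3 distance of 1.10 Å at the reactant end of the path and a C3-H3 distance of 1.55 Å at the transition state. For the receiving carbon the calculation has a C8-H3 distance of 1.11 Å at the product end of the path and a C8-H3 distance of 1.25 Å at the transition state. The forecast of 1.38 Å for C8-H3 is 0.13 Å longer than the calculated value. The nitrogen link comes next, with an N7-N1 distance of 1.39 Å at the product end of the path and an N7-N1 distance of 1.98 Å at the transition state. The forecast of 1.68 Å for N7-N1 is 0.30 Å shorter than the calculated value.

Bond orders are the next measure, and bond orders are Wiberg bond orders in the IAO basis and charges are IAO charges, at B3LYP-D3(BJ)/def2-SVP. The two new bonds stand at C8-H3 with a bond order of 0.59 at the transition state and N7-N1 with a bond order of 0.50. The bond that breaks has C3-H3 with a bond order of 0.31. The three remaining bonds show C3-C9 with a bond order of 1.41, C9-N1 with a bond order of 1.46 and C8-N7 with a bond order of 1.28. Expressed as progress, C8-H3 has covered 64% of the way to its product bond order, and N7-N1 has covered 48% of the way to its product bond order. For the departing hydrogen, C3-H3 has covered 66% of the way to its product bond order. Comparing the two bonds to H3, at the transition state, C3-H3 and C8-H3 are about equally far along. On average the three forming and breaking bonds stand at 59% of their change in bond order at the transition state. The blind forecast that the transition state would be late does not hold: the transition state is central.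

Charge can then be followed between the molecules: partner A has given up 0.11 e of charge at the transition state, and partner B has taken up 0.11 e of charge at the transition state. For the carbon that gives up the hydrogen, the charges are -0.41 e on C3 at the reactant end of the path and -0.33 e on C3 at the transition state. For the carbon that receives it, the values are 0.28 e on C8 at the reactant end of the path and 0.13 e on C8 at the transition state. On the frontier orbitals, the gap from the HOMO of partner B to the LUMO of partner A at B3LYP-D3(BJ)/def2-SVP, 6.6 eV, is smaller than the gap from the HOMO of partner A to the LUMO of partner B at B3LYP-D3(BJ)/def2-SVP, 7.9 eV.

Energies are the remaining question, and what follows is electronic energy at ωB97M-V/def2-TZVP on geometries from B3LYP-D3(BJ)/def2-SVP in the gas phase wherever nothing else is named, with each barrier counted from the complex of the two partners. For the step as a whole the calculation gives a reaction energy in electronic energy between the minima at the two ends of the path at ωB97M-V/def2-TZVP//B3LYP-D3(BJ)/def2-SVP in the gas phase that comes to 28.3 kcal/mol. Bending each molecule into its shape at the saddle point carries a price: the electronic distortion energy of partner A at B3LYP-D3(BJ)/def2-SVP in the gas phase, 53.7 kcal/mol, is larger than that of partner B, 30.3 kcal/mol. The two partners meet with an electronic interaction energy of -26.3 kcal/mol between the two distorted partners at the transition state at B3LYP-D3(BJ)/def2-SVP in the gas phase. In the balance of these terms, the 53.7 kcal/mol of electronic energy to distort partner A, the 30.3 kcal/mol of electronic energy to distort partner B and the electronic interaction energy of -26.3 kcal/mol between them add up to the barrier of 57.7 kcal/mol in electronic energy above the separated molecules at B3LYP-D3(BJ)/def2-SVP in the gas phase. The final figure is a barrier in electronic energy above the complex of the two partners at ωB97M-V/def2-TZVP//B3LYP-D3(BJ)/def2-SVP in the gas phase that comes to 75.7 kcal/mol. The blind forecast of 47.0 kcal/mol for the barrier in electronic energy above the complex of the two partners at ωB97M-V/def2-TZVP//B3LYP-D3(BJ)/def2-SVP in the gas phase lies 28.7 kcal/mol under the calculated value.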